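`Fc1cc(F)cc([C:10]([CH:4]=[C:3]=[O:9])=[O:2])c1.CO[C:1]#[CH:7]>>CO[c:1]1[o:2][c:10](-c2cc(F)cc(F)c2)[cH:4][c:3](=[O:9])[cH:7]1`

`Fc1cc(F)cc([C:10]([CH:4]=[C:3]=[O:9])=[O:2])c1.C[C:1]#[CH:7]>>C[c:1]1[o:2][c:10](-c2cc(F)cc(F)c2)[cH:4][c:3](=[O:9])[cH:7]1`

Read from left to right, both reactions drawn here are of one class: each is a [4+2] cycloaddition of an alpha-oxoketene with an alkyne to a 4H-pyran-4-one.

The methoxy member and the methyl member start from one and the same ketene. Its chain runs from O9 through C3 and C4 to C10, with double bonds O9-C3 and C4-C3. C4 carries one hydrogen, and C10 carries the carbonyl oxygen O2 and a phenyl ring with a fluorine atom on each of the two positions meta to C10. The partner in both members is a terminal alkyne: C7 is its hydrogen-bearing end, C1 its substituted end, and the two are joined by a triple bond. Two bonds form, O2-C1 and C3-C7, and none of the drawn bonds breaks. C10-C4 rises to a double bond, while O2-C10 and C4-C3 each drop to a single bond, and C1-C7 becomes a double bond. The one group that is changed stands on C1: a methoxy group, bound through its oxygen, in the methoxy member, and a methyl group in the methyl member. C1 gains the bond to O2, so the changed group sits directly on a reacting atom. Each product holds a six-membered ring with one oxygen atom. Around that ring the atoms run C1, O2, C10, C4, C3, C7, with O9 as the carbonyl oxygen on C3 and the fluorinated phenyl ring on C10.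

The zero of both barriers is the separated molecules; the energies in both media rest on the geometries optimised in the gas phase; the numbers compared are electronic energies at B3LYP-D3(BJ)/def2-SVP; which barrier is the lower is said only for gaps over 1.0 kcal/mol. The barriers in the gas phase are 2.5 kcal/mol for the methoxy member and 11.7 kcal/mol for the methyl member, a gap of 9.2 kcal/mol with the methoxy member as the lower. In a conductor-like polarizable continuum model of acetonitrile the calculation gives 5.8 kcal/mol for the methoxy member and 14.0 kcal/mol for the methyl member: the two lie 8.2 kcal/mol apart, and the methoxy member has the lower barrier. The change from the gas phase to the conductor-like model of acetonitrile moves the methoxy member's barrier by +3.3 kcal/mol and the methyl member's by +2.3 kcal/mol; the gap, the methyl member's barrier less the methoxy member's, goes from +9.2 kcal/mol to +8.2 kcal/mol: a move of 1.0 kcal/mol. Across 299 counted pairs of 216 reactions in this class, a single barrier moves by a median of 2.6 kcal/mol, the gap of a pair by a median of 0.4 kcal/mol, signs left aside; eight of ten gaps stay within 0.7 kcal/mol; 196 of the pairs have a gap that is called in the gas phase: in the conductor-like model of acetonitrile the order is kept in 170 of these, turned round in 2 and too close to call in 24; the count takes in this pair too. When a further pair of the class is taken up, the gap in the gas phase carries over to the conductor-like model of acetonitrile as it is, within 0.7 kcal/mol in eight cases of ten; a single barrier is another matter: its median move, 2.6 kcal/mol, is at least twice the gap's, 0.4 kcal/mol; what is counted is what the change of medium does to a pair's gap, not the error of the continuum model. Here the gap moves by 1.0 kcal/mol, which is beyond the allowance of 0.7 kcal/mol; the order of the two holds, with the methoxy member the lower in the gas phase as in the conductor-like model of acetonitrile.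

How often such an estimate holds was counted on some computed cases of the class; for further cases it may hold less often.

The gas-phase barriers are better taken from ωB97M-V/def2-TZVP, which on the same geometries gives 8.9 kcal/mol for the methoxy member and 19.4 kcal/mol for the methyl member.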